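`FC(F)[C:2]#[N+:5][S-:4].C[C:9]1=[CH:6]CCCC1=O>>C[C@:9]12C(=O)CCC[C@H:6]1[C:2](C(F)F)=[N:5][S:4]2`

`FC(F)(F)[C:2]#[N+:5][S-:4].C[C:9]1=[CH:6]CCCC1=O>>C[C@@:9]12C(=O)CCC[C@@H:6]1[C:2](C(F)(F)F)=[N:5][S:4]2`

The pair shown is made of two reactions of a single class: from left to right as drawn, a 1,3-dipolar cycloaddition of a nitrile sulfide to an alkene each time.

Both the difluoromethyl member and the trifluoromethyl member take the same alkene partner, a six-membered ring ketone in which C9 carries a methyl group and stands next to the carbonyl carbon, with C6 as the other alkene carbon. The second partner on the left-hand side is in each case a nitrile sulfide, a chain of the three atoms C2, N5 and S4, with a formal positive charge on N5 and a formal negative charge on S4. The right-hand side of each reaction is a single molecule with two rings: the six-membered ring of the ketone shares C6 and C9 with a five-membered ring made up of C2, N5, S4, C9 and C6. Two bonds form, the same in both reactions: C2-C6 joins the nitrile carbon to the alkene carbon that bears hydrogen, and S4-C9 joins sulfur to the methyl-bearing carbon. C6-C9 drops to a single bond, and C2-N5, a triple bond on the left-hand side, is a double bond on the right-hand side. The formal charges on N5 and S4 are gone. The one group that is changed sits on C2 on both sides of each reaction: a difluoromethyl group in the difluoromethyl member, a trifluoromethyl group in the trifluoromethyl member. C2 is an atom whose bonds change, one end of both C2-C6 and C2-N5, and the group stands directly on it.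

The level B3LYP-D3(BJ)/def2-SVP and electronic energy are common to the four reaction energies; the same structures, those optimised in the gas phase, are used in both media; two reaction energies within 1.0 kcal/mol of each other are too close to call; otherwise the more negative one is named as the lower; a reaction energy is, for both members, the difference between the separate, relaxed molecules of the two sides, left-hand side subtracted from right-hand side.

The difluoromethyl member's reaction energy in the gas phase amounts to -48.5 kcal/mol, the trifluoromethyl member's to -48.4 kcal/mol: a difference of 0.1 kcal/mol, too close to call.

In a conductor-like polarizable continuum model of acetonitrile the reaction energy of the difluoromethyl member is -46.3 kcal/mol and that of the trifluoromethyl member -48.2 kcal/mol, so that the trifluoromethyl member lies 1.9 kcal/mol lower.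

Run the trifluoromethyl member's reaction forwards and the difluoromethyl member's backwards, on paper: the energy of that exchange is the trifluoromethyl member's reaction energy less the difluoromethyl member's.

As the medium changes, the difluoromethyl member's reaction energy shifts by +2.2 kcal/mol, the trifluoromethyl member's by +0.2 kcal/mol; the difference reads +0.1 kcal/mol in the gas phase and -1.9 kcal/mol in the conductor-like model of acetonitrile and so changes by 2.0 kcal/mol.

Within the class (1,131 counted pairs from 621 reactions), a pair's difference changes by a median of 0.8 kcal/mol, against 2.7 kcal/mol for a reaction energy alone, both as sizes; in eight pairs out of ten the change is 1.6 kcal/mol or less; ranking is possible in the gas phase for 879 pairs: in the conductor-like model of acetonitrile the ranking comes out the same in 811, opposite in 2, too close to call in 66; this pair was itself counted.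

In the case of one more pair from this class, take the difference as it stands in the gas phase and use that value in the conductor-like model of acetonitrile: eight pairs out of ten stay within 1.6 kcal/mol; in 811 of the 879 ranked pairs the lower member stays the same; the 0.8 kcal/mol of a difference compares with 2.7 kcal/mol for a reaction energy on its own: at least double; whether the continuum model is right in itself, these counts do not say.

This pair's own difference changes by 2.0 kcal/mol between the two settings, outside the rule's 1.6 kcal/mol; and a ranking is possible in the conductor-like model of acetonitrile (the trifluoromethyl member lower) but not in the gas phase.

How often such an estimate holds was counted on some computed cases of the class; for further cases it may hold less often.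

B3LYP-D3(BJ)/def2-SVP puts the gas-phase reaction energies too high: on the same geometries ωB97M-V/def2-TZVP gives -56.6 kcal/mol for the difluoromethyl member and -57.3 kcal/mol for the trifluoromethyl member.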